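Notes to self on the silyl shift around a five-membered ring. Start with the drawing: `COc1ccccc1[C:5]1=[CH:3][CH:6]=[CH:8][C@@H:2]1[SiH3:9]`. The ring is all carbon, with C5-C3 and C6-C8 drawn as double bonds. C2 is the one saturated ring carbon, and it carries the silyl group, with Si9 bonded straight to it, plus a hydrogen. C2 has two ring neighbours, and they are not alike. C5 carries an aryl ring with a methoxy group in the ortho position, while C8 carries only a hydrogen.

That gives the fork. On both paths Si9-C2 breaks, and silicon moves to a ring neighbour of C2. On path 1 the silyl group goes to C8: `COc1ccccc1[C:5]1=[CH:3][CH:6]=[CH:8][C@H:2]1[SiH3:9]>>COc1ccccc1[C:5]1=[CH:2][C@H:8]([SiH3:9])[CH:6]=[CH:3]1`. Si9-C8 forms, C2-C5 and C6-C3 rise to double bonds, and C8-C6 and C3-C5 drop to single bonds. The aryl ring stays on a double-bonded carbon there. On path 2 the silyl group goes to C5: `COc1ccccc1[C:5]1=[CH:3][CH:6]=[CH:8][C@@H:2]1[SiH3:9]>>COc1ccccc1[C@@:5]1([SiH3:9])[CH:3]=[CH:6][CH:8]=[CH:2]1`. Si9-C5 forms, C2-C8 and C3-C6 rise to double bonds, and C5-C3 and C6-C8 drop to single bonds. C5 then holds both the aryl ring and the silyl group. The reactants drawn for the two paths are mirror images, but either enantiomer can take either path.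

The forecaster reasoned that the electronic reorganisation would be the same on both paths. It reasoned that any difference would have to come from what sits on the receiving carbon. On path 2 the new bond to silicon would have to develop next to the aryl ring, and that ring would have to twist out of the diene plane as C5 became pyramidal. The forecaster expected that this twist would cost conjugation, and that the transition state would already carry a good part of that loss. At C8 the silicon should meet little resistance, and the aryl ring should stay in conjugation. The forecaster expected that path 1 would have the lower barrier, and it guessed the size of the gap.

For the energies, unless something else is named, an energy here is an electronic energy at ωB97M-V/def2-TZVP on geometries from B3LYP-D3(BJ)/def2-SVP in the gas phase, and a barrier is counted from the reactant at its lowest located minimum. On the order of the two barriers, the blind forecast that path 1 would have the lower barrier does not hold: the barrier in electronic energy above the reactant at its lowest located minimum at ωB97M-V/def2-TZVP//B3LYP-D3(BJ)/def2-SVP in the gas phase on path 2, 11.0 kcal/mol, is lower than that on path 1, 12.6 kcal/mol. The blind forecast of 4.0 kcal/mol for the gap by which path 1 would lie below the other, both barriers taken in electronic energy above the reactant at its lowest located minimum at ωB97M-V/def2-TZVP//B3LYP-D3(BJ)/def2-SVP in the gas phase, came out 5.6 kcal/mol too large.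

Now each path at its saddle point. By bond order is meant the Wiberg bond order in the IAO basis, at B3LYP-D3(BJ)/def2-SVP. The transition state is central in both paths. Path 2 has Si9-C5 at 2.15 Å and Si9-C2 at 2.21 Å at the transition state of path 2, and Si9-C2 and Si9-C5 are about equally far along at the transition state of path 2. On average the two forming and breaking bonds stand at 57% of their change in bond order at the transition state of path 2, with a synchronicity of 0.97 at the transition state of path 2. Path 1 has Si9-C8 at 2.15 Å and Si9-C2 at 2.14 Å at the transition state of path 1. On average the two forming and breaking bonds stand at 50% of their change in bond order, with a synchronicity of 0.99 at the transition state of path 1.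

The verdict on the pair: path 2 is favoured over path 1, of the paths computed. As a gap, the barrier in electronic energy above the reactant at its lowest located minimum at ωB97M-V/def2-TZVP//B3LYP-D3(BJ)/def2-SVP in the gas phase of path 2 lies 1.6 kcal/mol below that of path 1. Turning to the products, the reaction energy in electronic energy between the separate, relaxed molecules of the two sides at ωB97M-V/def2-TZVP//B3LYP-D3(BJ)/def2-SVP in the gas phase on path 2, 5.2 kcal/mol, is higher than that on path 1, 1.4 kcal/mol. One further pair of barriers: the barrier in electronic energy above the reactant at its lowest located minimum at B3LYP-D3(BJ)/def2-SVP in the gas phase on path 1, 14.7 kcal/mol, and that on path 2, 13.8 kcal/mol, are about the same.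

Next, the two saddle points side by side. On bond change, the mean share of their change in bond order that the two forming and breaking bonds have made at the transition state of path 1, 50%, is smaller than that at the transition state of path 2, 57%. For the balance of the two bonds, the synchronicity at the transition state of path 1, 0.99, and that at the transition state of path 2, 0.97, are about the same. Then the breaking bond across both paths: Si9-C2 at the transition state of path 2, 2.21 Å, is longer than that bond at the transition state of path 1, 2.14 Å.

Does the Si9-C2 distance at the transition state go along with the barrier here?

In this pair the lower barrier in electronic energy above the reactant at its lowest located minimum at ωB97M-V/def2-TZVP//B3LYP-D3(BJ)/def2-SVP in the gas phase goes with the longer Si9-C2 distance at the transition state.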